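Start with the groups on the reacting atoms, straight off the drawing: `CC(=O)[N-:7]/[N+:1](C)=[N:8]/C.C=CC[CH:3]=[CH2:4]>>C=CC[C@@H:3]1[N:7](C(C)=O)[N:1](C)[N:8](C)[CH2:4]1`. As drawn, from left to right, this step is a 1,3-dipolar cycloaddition of an azimine to an alkene. The azimine `C/[N:8]=[N+:1](\C)[N-:7]C(C)=O` is an open chain of three nitrogens. N7, at one end, carries the acetyl group and the formal negative charge. N1, in the middle, carries a methyl group and the formal positive charge, and it is double-bonded to N8, the other end, which has a methyl group of its own. The other reactant, `C=CC[CH:3]=[CH2:4]`, is a five-carbon chain with a double bond at each end and one methylene between them. The reacting double bond is C4-C3: C4 is a methylene end, and C3 carries one hydrogen and the allyl group. On the product side, N8-C4 is a new bond and N7-C3 is a new bond. N8-N1 drops to a single bond, and C4-C3 drops to a single bond. No bond is lost outright as drawn. The product `C=CC[C@H:3]1[CH2:4][N:8](C)[N:1](C)[N:7]1C(C)=O` is a saturated five-membered ring of three nitrogens in a row and two carbons, with no formal charges. The acetyl-bearing N7 stands next to the allyl-bearing C3, and the methyl-bearing N8 stands next to C4. C3 is a stereocentre, drawn with one configuration. Reaction energies are differences between the separate, relaxed molecules of the two sides; one set of geometries, optimised at B3LYP-D3(BJ)/def2-SVP, serves both levels; electronic energies in the gas phase are used throughout. The reaction energy of this step is -51.8 kcal/mol at M06-2X/def2-TZVP, -53.4 kcal/mol at ωB97M-V/def2-TZVP, a shift of -1.6 kcal/mol. Within the class, over 232 counted steps, the median shift is -2.1 kcal/mol and eight of ten fall between -2.6 kcal/mol and -1.2 kcal/mol; this step is among those counted and lies inside that span. On a further step of the class, take 2.1 kcal/mol off its reaction energy at M06-2X/def2-TZVP to estimate the one at ωB97M-V/def2-TZVP, give or take 0.9 kcal/mol (how far that span reaches from its median); the margin is on the shift between the two levels alone, not on how accurate either level is. This step by the rule: -51.8 kcal/mol less 2.1 kcal/mol comes to -53.9 kcal/mol; at ωB97M-V/def2-TZVP the calculation gives -53.4 kcal/mol, 0.5 kcal/mol away, inside the margin.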